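The ring where the bonds change has six atoms at the saddle point of `C[Si](C)(C)O[C:2](=[CH2:8])[O:1][CH2:5]/[CH:9]=[CH:7]/C#N>>C[Si](C)(C)O[C:2]([CH2:8][C@@H:7](C#N)[CH:9]=[CH2:5])=[O:1]`: C8, C2, O1, C5, C9 and C7, in that order around it, in a chair.

On the reactant side, C2 carries the terminal methylene C8, the oxygen O1 and a second oxygen with the trimethylsilyl group. O1 runs through C5 to C9, and C9 is double-bonded to C7, which bears the cyano group. On the product side, C8 is bonded to C7, C2 is a carbonyl carbon with O1 as its oxygen, and C9 and C5 make up a terminal vinyl group. So C8-C7 forms and O1-C5 breaks. Reading the drawn double bonds across, C2-O1 rises to a double bond, C5-C9 rises to a double bond, C8-C2 drops to a single bond and C9-C7 drops to a single bond.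

As drawn, from left to right, this step is a Claisen-type [3,3]-sigmatropic rearrangement of an allyl vinyl or allyl aryl ether, sulfide or amine.

Geometries: the saddle point and the minima on both sides were optimised at B3LYP-D3(BJ)/def2-SVP, and every other level here is a single point on those geometries. The level is B3LYP-D3(BJ)/def2-SVP in the gas phase, the energies are given in electronic energy and a barrier is counted from the reactant at its lowest located minimum, unless something else is named. What is open: how high is the barrier, what does each other level do to that number, and where does the product end stand against the reactant?

Shifts come before barriers, one functional name after another, and one basis set after another within a name. Set against B3LYP-D3(BJ)/def2-SVP, M06-2X/6-311+G(d,p)//B3LYP-D3(BJ)/def2-SVP raises the barrier, counted from the reactant at its lowest located minimum, by 4.8 kcal/mol; both barriers are in electronic energy in the gas phase. Same functional name, other basis set: set against B3LYP-D3(BJ)/def2-SVP, M06-2X/6-31G(d)//B3LYP-D3(BJ)/def2-SVP raises the barrier, counted from the reactant at its lowest located minimum, by 5.0 kcal/mol; both barriers are in electronic energy in the gas phase. On to the next name: set against B3LYP-D3(BJ)/def2-SVP, PBE0-D3(BJ)/def2-TZVP//B3LYP-D3(BJ)/def2-SVP raises the barrier, counted from the reactant at its lowest located minimum, by 1.7 kcal/mol; both barriers are in electronic energy in the gas phase. Then the remaining name, with its two basis sets. Set against B3LYP-D3(BJ)/def2-SVP, ωB97X-D/def2-SVP//B3LYP-D3(BJ)/def2-SVP raises the barrier, counted from the reactant at its lowest located minimum, by 6.8 kcal/mol; both barriers are in electronic energy in the gas phase. Set against B3LYP-D3(BJ)/def2-SVP, ωB97X-D/def2-TZVP//B3LYP-D3(BJ)/def2-SVP raises the barrier, counted from the reactant at its lowest located minimum, by 5.7 kcal/mol; both barriers are in electronic energy in the gas phase.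

Now the barriers themselves, in the same order of levels, with the level of the geometry at the head. On the geometries optimised at B3LYP-D3(BJ)/def2-SVP, the saddle point's and those of the minima on both sides, the barrier in electronic energy above the reactant at its lowest located minimum in the gas phase comes to 21.5 kcal/mol at B3LYP-D3(BJ)/def2-SVP, 26.3 kcal/mol at M06-2X/6-311+G(d,p), 26.5 kcal/mol at M06-2X/6-31G(d), 23.2 kcal/mol at PBE0-D3(BJ)/def2-TZVP, 28.3 kcal/mol at ωB97X-D/def2-SVP and 27.2 kcal/mol at ωB97X-D/def2-TZVP.

And the other end of the path, the product against the reactant? The step comes out with a reaction energy of -28.8 kcal/mol at B3LYP-D3(BJ)/def2-SVP in the gas phase, in electronic energy, between the reactant and the product, each at its lowest located minimum. The single points start with a reaction energy of -30.7 kcal/mol at M06-2X/6-311+G(d,p)//B3LYP-D3(BJ)/def2-SVP in the gas phase, in electronic energy, between the reactant and the product, each at its lowest located minimum. Next comes a reaction energy of -30.2 kcal/mol at M06-2X/6-31G(d)//B3LYP-D3(BJ)/def2-SVP in the gas phase, in electronic energy, between the reactant and the product, each at its lowest located minimum. Then there is a reaction energy of -30.0 kcal/mol at PBE0-D3(BJ)/def2-TZVP//B3LYP-D3(BJ)/def2-SVP in the gas phase, in electronic energy, between the reactant and the product, each at its lowest located minimum. After that stands a reaction energy of -31.7 kcal/mol at ωB97X-D/def2-SVP//B3LYP-D3(BJ)/def2-SVP in the gas phase, in electronic energy, between the reactant and the product, each at its lowest located minimum. The series closes with a reaction energy of -31.2 kcal/mol at ωB97X-D/def2-TZVP//B3LYP-D3(BJ)/def2-SVP in the gas phase, in electronic energy, between the reactant and the product, each at its lowest located minimum.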